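`O=[C:9]1[C@H:1]2[CH:3]=[C:4](C(F)(F)F)[C@@H:10]([O:5]1)[C:7](C(F)F)=[CH:8]2`

We begin with what the drawing gives us. C10 carries the bridge oxygen O5, and its ring neighbours are C4, bearing a trifluoromethyl group, and C7, bearing a difluoromethyl group. At the other bridgehead, C1 carries the carbonyl carbon C9, and its ring neighbours C3 and C8 each bear a hydrogen. On the board the step reads `O=[C:9]1[C@H:1]2[CH:3]=[C:4](C(F)(F)F)[C@@H:10]([O:5]1)[C:7](C(F)F)=[CH:8]2>>O=[C:9]=[O:5].FC(F)[c:7]1[cH:10][c:4](C(F)(F)F)[cH:3][cH:1][cH:8]1`. C1-C9 and C10-O5 break, C9 leaves with O5 as carbon dioxide, and the six ring carbons stay behind as a benzene ring.

The step drawn here, read from left to right, is a retro-Diels-Alder loss of carbon dioxide from the bicyclic adduct of a 2-pyrone and an alkyne.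

How high should the climb be from these structures? The forecaster reasoned that a cyclic flow of electrons should make it cheaper than breaking two ordinary sigma bonds. It argued that the carbon-oxygen bond at C10 should be weaker than a carbon-carbon bond and that the bridge should leave easily. The growing benzene ring was expected to ease the climb further. The two fluorinated groups were expected to push the barrier slightly upward. For the whole step, the forecaster reasoned that the second carbon-oxygen pi bond of carbon dioxide and the new benzene ring should more than repay the two lost sigma bonds, and it expected a strongly downhill step.

We need energies now, and we agree that the level is ωB97M-V/def2-TZVP//B3LYP-D3(BJ)/def2-SVP in the gas phase and the energies are given in electronic energy, unless something else is named; a barrier is counted from the reactant at its lowest located minimum. The calculation arrives at a barrier in electronic energy above the reactant at its lowest located minimum at ωB97M-V/def2-TZVP//B3LYP-D3(BJ)/def2-SVP in the gas phase that comes to 20.1 kcal/mol. The blind forecast of 28.0 kcal/mol for the barrier in electronic energy above the reactant at its lowest located minimum at ωB97M-V/def2-TZVP//B3LYP-D3(BJ)/def2-SVP in the gas phase came out 7.9 kcal/mol too high.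

From where else can we count? Starting at the path's own end, we have a barrier in electronic energy above the minimum at the reactant end of the path at ωB97M-V/def2-TZVP//B3LYP-D3(BJ)/def2-SVP in the gas phase that comes to 20.1 kcal/mol.

Now we vary the method. Keeping the structures of the saddle point and of the minima on both sides as B3LYP-D3(BJ)/def2-SVP gave them, the barrier in electronic energy above the reactant at its lowest located minimum in the gas phase is 15.5 kcal/mol at B3LYP-D3(BJ)/def2-SVP, 14.9 kcal/mol at B3LYP/6-31G(d), 13.7 kcal/mol at B3LYP-D3(BJ)/def2-TZVP, 20.4 kcal/mol at M06-2X/def2-TZVP and 20.1 kcal/mol at ωB97M-V/def2-TZVP. We take the shifts one at a time. Set against B3LYP-D3(BJ)/def2-SVP, B3LYP/6-31G(d)//B3LYP-D3(BJ)/def2-SVP moves the barrier, counted from the reactant at its lowest located minimum, by 0.6 kcal/mol, which counts as about the same, both in electronic energy in the gas phase. Next, set against B3LYP-D3(BJ)/def2-SVP, B3LYP-D3(BJ)/def2-TZVP//B3LYP-D3(BJ)/def2-SVP lowers the barrier, counted from the reactant at its lowest located minimum, by 1.8 kcal/mol, both in electronic energy in the gas phase. Then, set against B3LYP-D3(BJ)/def2-SVP, M06-2X/def2-TZVP//B3LYP-D3(BJ)/def2-SVP raises the barrier, counted from the reactant at its lowest located minimum, by 4.9 kcal/mol, both in electronic energy in the gas phase.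

We try one medium with its two models. Going from the gas phase to a conductor-like polarizable continuum model of acetonitrile at B3LYP-D3(BJ)/def2-SVP, in electronic energy, moves the barrier, counted from the reactant at its lowest located minimum, by 0.2 kcal/mol, which counts as about the same, and going from the gas phase to the SMD (solvation model based on density) continuum model of acetonitrile at B3LYP-D3(BJ)/def2-SVP, in electronic energy, moves the barrier, counted from the reactant at its lowest located minimum, by 0.1 kcal/mol, which counts as about the same. Now the other medium, again with both models. Going from the gas phase to a conductor-like polarizable continuum model of toluene at B3LYP-D3(BJ)/def2-SVP, in electronic energy, moves the barrier, counted from the reactant at its lowest located minimum, by 0.1 kcal/mol, which counts as about the same, and going from the gas phase to the SMD (solvation model based on density) continuum model of toluene at B3LYP-D3(BJ)/def2-SVP, in electronic energy, moves the barrier, counted from the reactant at its lowest located minimum, by 0.1 kcal/mol, which counts as about the same.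

Where does the step lead? We write down a -47.8 kcal/mol reaction energy in electronic energy between the minima at the two ends of the path at ωB97M-V/def2-TZVP//B3LYP-D3(BJ)/def2-SVP in the gas phase. We add a -53.6 kcal/mol reaction energy in electronic energy between the minima at the two ends of the path at B3LYP-D3(BJ)/def2-SVP in the gas phase. We also have a -44.5 kcal/mol reaction energy in electronic energy between the separate, relaxed molecules of the two sides at ωB97M-V/def2-TZVP//B3LYP-D3(BJ)/def2-SVP in the gas phase. The blind forecast of -46.0 kcal/mol for the reaction energy in electronic energy between the separate, relaxed molecules of the two sides at ωB97M-V/def2-TZVP//B3LYP-D3(BJ)/def2-SVP in the gas phase came out 1.5 kcal/mol too low, which counts as a hit.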